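Trust nothing yet but the drawing. Begin at the reactant end of the path, where every bond is still as drawn on the left: `CCC/[C:3](C)=[S+:5]/[O-:7].c1cc([C:8]#[CH:9])co1>>CCC[C@:3]1(C)[S:5][O:7][CH:9]=[C:8]1c1ccoc1`. On the left stand two separate molecules. In `CCC/[C:3](C)=[S+:5]/[O-:7]`, C3 carries a methyl group and a propyl chain and is double-bonded to S5; S5 bears a positive formal charge and is singly bonded to O7, which bears a negative one. In `[CH:9]#[C:8]c1ccoc1`, C8 and C9 are joined by a triple bond; C9 carries a hydrogen, and C8 is attached to a five-membered ring of four carbons and one oxygen.

As drawn, from left to right, this step is a 1,3-dipolar cycloaddition of a sulfine (a thiocarbonyl oxide) to an alkyne.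

Read the right-hand side with equal care. Two bonds form: C3-C8 and O7-C9. C3 and O7 are the two ends of the three-atom chain through S5, and C8 and C9 are the two ends of the alkyne unit, so each end of the one meets an end of the other. C3-S5 drops to a single bond and C8-C9 drops to a double bond. S5-O7 is drawn single on both sides. In `CCC[C@:3]1(C)[S:5][O:7][CH:9]=[C:8]1c1ccoc1`, the atoms C3, S5, O7, C9 and C8 make a new five-membered ring, no formal charge remains on S5 or O7, and C3 has become a stereocentre that keeps its methyl group and propyl chain.

All that comes from the drawing alone. Energies and distances need a calculation, and its terms come next. Unless something else is named, an energy here is an electronic energy at B3LYP-D3(BJ)/def2-SVP in the gas phase, and a barrier is counted from the complex of the two partners. Bond orders are Wiberg bond orders in the IAO basis.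

Where does the transition state lie? The transition state comes at 36% of the stretch of the path in which the bonds change, and judged by how far the bond changes have come, the transition state is early. The path runs in one stage.

What do C3 and C8, and O7 and C9, show at that place? 36% into the stretch of the path in which the bonds change, the electronic energy at B3LYP-D3(BJ)/def2-SVP in the gas phase stands at 21.7 kcal/mol above the complex of the two partners; C3-C8 is 2.42 Å long (bond order 0.26), O7-C9 is 1.94 Å long (0.41).

How high is that barrier, then, and does the figure rest on one method alone? The calculation finds a barrier in electronic energy above the complex of the two partners at B3LYP-D3(BJ)/def2-SVP in the gas phase that comes to 21.7 kcal/mol. Beside it stands a barrier in electronic energy above the complex of the two partners at ωB97M-V/def2-TZVP//B3LYP-D3(BJ)/def2-SVP in the gas phase that comes to 30.0 kcal/mol.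

And what of the same pairs of atoms, C3 and C8, O7 and C9, once the transition state is passed? 73% into the stretch of the path in which the bonds change, the electronic energy at B3LYP-D3(BJ)/def2-SVP in the gas phase stands at 8.3 kcal/mol below the complex of the two partners; C3-C8 is 2.01 Å long (bond order 0.71), O7-C9 is 1.47 Å long (0.96).

At 73% of that stretch the path is not yet at its end: the energy there lies 42.1 kcal/mol above the minimum at the product end of the path. For the step, the calculation gives a reaction energy of -50.4 kcal/mol in electronic energy between the minima at the two ends of the path at B3LYP-D3(BJ)/def2-SVP in the gas phase. A basis as small as def2-SVP describes oxidised sulfur poorly. On the same geometries the more reliable ωB97M-V/def2-TZVP gives this step a reaction energy of -41.4 kcal/mol.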